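We begin with the groups on the amide nitrogens, in `c1c(ccc(/[C:5](C)=[CH:2]/[C:1](=[O:4])[N:6]([CH3:7])[CH3:3])c1)O[C@H](c1ccccc1)C`, case A, and in `c12c(cccc1[CH2:13][N:11]([C:8](=[O:9])[CH3:12])[CH3:10])n(Cc1c(cccc1F)F)c(n2)-c1c(F)cccc1F`, case B. In case A, N6 carries the methyl groups C3 and C7, a matching pair, while C1 carries O4 and the alkene carbon C2. In case B, N11 carries the methyl C10 and the methylene C13, a different pair, while C8 carries O9 and the methyl C12. What the drawings share is a carbonyl carbon bonded to a nitrogen whose every bond goes to carbon. What they do not share is the alkene against the methyl on the carbonyl carbon, and the matching pair against the different pair on nitrogen. In each the step is a turn about the carbon-nitrogen bond of a tertiary amide. We take every value below from the calculation, with atom labels as drawn. The origin of both geometries and energies is a neural network potential, OrbMol v2. We start with case A and ask which methyl faces the carbonyl oxygen. The side of O4 of case A is held by C7 at the start and by C3 at the end. The torsion O4-C1-N6-C3 of case A goes from about 165° at the start to 61° at the saddle point and to about 5° at the end, and the torsion O4-C1-N6-C7 of case A goes from about 0° at the start to -61° in the transition structure and to about -170° at the end. At the transition state both groups on N6 of case A lean toward O4, one on each face of the carbonyl plane. Now we look at the bonds and at the nitrogen itself. C1-N6 of case A is 1.37 Å at the start, 1.45 Å at the saddle point and 1.37 Å at the end. The angle sum at N6 of case A goes from 359° at the start to about 330° at the transition state and to 360° at the end. C1-O4 of case A reads 1.21 Å at the saddle point, against 1.22 Å at the start and 1.22 Å at the end. C1-C2 of case A is 1.49 Å at the start, 1.47 Å at the transition state and 1.49 Å at the end. We also keep an eye on the alkene arm. The group joined through C2-C1 of case A turns as well, and at the saddle point the departure from flat about C2-C1 of case A comes to about 5°; it is about 35° at the start and about 40° at the end. Case B gets the same treatment. At the start C13 of case B stands on the side of O9, and at the end C10 does. The torsion angle O9-C8-N11-C10 of case B goes from about 175° at the start to 66° at the saddle and to about 0° at the end, and the torsion angle O9-C8-N11-C13 of case B moves from about 0° through -63° in the transition state to about -170°. At the saddle point both groups on N11 of case B lean toward O9, one on each face of the carbonyl plane. At the start C8-N11 of case B is 1.36 Å, at the transition state 1.44 Å, at the end 1.36 Å. The sum of the three bond angles at N11 of case B reads about 340° at the saddle, against 360° at the start and 359° at the end. C8-C12 of case B is 1.51 Å at the start, 1.50 Å at the transition state and 1.52 Å at the end. C8-O9 of case B is 1.22 Å at the start, 1.20 Å at the saddle and 1.22 Å at the end. A single transition state was computed per molecule, and others may exist. We go on to the energies. The zero is the starting form, in gas-phase electronic energy. We set a climb of 13.5 kcal/mol to the saddle point for case A beside a barrier of 18.6 kcal/mol for case B. Each barrier comes from one starting conformer only. End minus start of case A is 0.1 kcal/mol, too little to call one the lower. The second minimum of case B sits 1.2 kcal/mol above the first, which leaves 17.4 kcal/mol for the reverse step of case B. Which amide crosses the lower pass? Case A passes over a barrier 5.1 kcal/mol lower than that of case B. Case A ends in an ether-linked phenylethyl arm, and case B holds a benzimidazole with fluorinated benzene rings. The molecules differ in more than the groups next to the axis. We write one last line in the corner of the board. OrbMol v2 imitates ωB97M-V in def2-TZVPD.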